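Which groups sit on the reacting atoms of `C[C@:4]1(F)[CH:9]=[CH:6][O:8]1>>C/[C:4](F)=[CH:9]\[CH:6]=[O:8]`? C4 carries a methyl group and a fluorine atom, and its other two bonds belong to the ring, one to O8 and one to C9. C9 and C6 carry one hydrogen each, and O8 carries nothing beyond its two ring bonds.

As drawn, from left to right, this step is a four-electron ring opening of a 2H-oxete.

What does the ring on the left consist of? Four atoms make it up: C4, C9, C6 and O8. Its one double bond joins C9 to C6, and O8 bridges C6 and C4. C4 is the saturated ring carbon; with the methyl group, the fluorine atom, O8 and C9 as four different neighbours it is a stereocentre, drawn with a definite configuration.

Which bond breaks? O8-C4 breaks, and with it the ring is lost. No new connection between atoms appears on the right: apart from O8 and C4, every pair of neighbours on the left stays a pair of neighbours.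

What becomes of the remaining ring bonds? O8-C6 rises to a double bond. C9-C4 rises to a double bond. C6-C9 drops to a single bond. The methyl group, the fluorine atom and the two hydrogens stay on the atoms that carry them on the left.

What is new in `C/[C:4](F)=[CH:9]\[CH:6]=[O:8]`? It is an open chain with an aldehyde group at C6 and a carbon-carbon double bond at C4, which bears the methyl group and the fluorine atom and is a stereocentre no longer. As drawn, the methyl group and C6 stand on the same side of the C9-C4 double bond, with the fluorine atom on the opposite side.

B3LYP-D3(BJ)/def2-SVP for energies, geometries and harmonic frequencies alike, an ideal gas at 298.15 K and 1 atm; in this class one molecule passes through the saddle point, and barriers count from the reactant at its lowest located minimum. Added here are the changes in zero-point energy and thermal enthalpy and the entropy term, which is minus the temperature times the change in entropy. In electronic energy 19.7 kcal/mol, in free energy 18.5 kcal/mol: this reaction's correction comes to -1.2 kcal/mol. 212 reactions counted for the class: a median correction of -1.9 kcal/mol, four in five between -2.6 kcal/mol and -1.0 kcal/mol; here it lies inside that range. Taking 1.9 kcal/mol off the electronic barrier of each of these reactions gave the one in free energy to within 0.9 kcal/mol in at least four cases in five: the margin to keep. Here: 17.8 kcal/mol with the median correction, 18.5 kcal/mol by the calculation: 0.7 kcal/mol apart, inside the margin.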